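Let's begin with what the forecaster had in front of it. It could see the structures, the bonds that change, the level and the medium; it could see no number from the calculation. Here is the step it was shown: `[Cl:8][C:2][Cl:1].COC(=O)[C:6]#[C:3]C(F)(F)F>>COC(=O)[C:6]1=[C:3](C(F)(F)F)[C@:2]1([Cl:8])[Cl:1]`.

The step drawn here, read from left to right, is an addition of a singlet carbene to an alkyne (a cyclopropene forms).

Partner A is `[Cl:8][C:2][Cl:1]`, which bears Cl1, C2 and Cl8, and partner B is `COC(=O)[C:6]#[C:3]C(F)(F)F`, which bears C3 and C6. Now read the labels with me. C2 carries the two chlorines, Cl1 and Cl8. C3 bears the trifluoromethyl group, C6 bears the ester group, and a triple bond joins C3 and C6. In the product C2 is bonded to both C3 and C6, so a ring of three atoms closes, and the link between C3 and C6 is drawn as a double bond. Two bonds form, C2-C3 and C2-C6, and nothing breaks.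

What would you reason from those structures alone? The forecaster reasoned that the empty orbital of the carbene should reach for the pi electrons of the triple bond. It thought the ester group and the trifluoromethyl group would both drain density from that triple bond, and it expected this to push the barrier up. Which alkyne carbon should the carbene carbon go for? The forecaster argued that the ester group could take up negative charge at C6. It expected the carbene carbon to lean toward C3 for that reason, so C2-C3 should be the shorter of the two forming bonds and C2-C6 should trail it. And where on the path should the transition state sit? The forecaster reasoned that two new sigma bonds in place of one pi bond should make the step strongly exothermic. It expected an early transition state from this, with both forming bonds still long.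

Time to open the calculation. The path runs in one stage, and the saddle point on it has a single imaginary frequency of 178i cm-1. How long are the two forming bonds at that point? The optimised structure has a C2-C6 distance of 2.80 Å at the transition state. The forecast of 2.55 Å for C2-C6 is 0.25 Å shorter than the calculated value. Turn to the bond at the other alkyne carbon, where the computed geometry has a C2-C3 distance of 2.36 Å. The forecast of 2.22 Å for C2-C3 is 0.14 Å shorter than the calculated value and counts as a hit. Set side by side, C2-C3 at the transition state, 2.36 Å, is shorter than C2-C6, 2.80 Å. For scale, the finished ring has a C2-C6 distance of 1.47 Å at the product end of the path and a C2-C3 distance of 1.47 Å.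

Now you need a second measure. The charges are IAO charges and the bond orders are of Wiberg's kind, in the IAO basis, at B3LYP-D3(BJ)/def2-SVP. At the saddle point the calculation has a C2-C6 bond order of 0.12 at the transition state and a C2-C3 bond order of 0.16. The old triple bond shows a C6-C3 bond order of 2.60, and the two bonds to chlorine show a Cl8-C2 bond order of 1.27 and a C2-Cl1 bond order of 1.31. Where does that put the forming bonds on their way to the product? C2-C6 has covered 11% of the way to its product bond order, and C2-C3 has covered 15% of the way to its product bond order. On average the two forming bonds stand at 13% of their change in bond order. The blind forecast that the transition state would be early holds: the transition state is early. C2-C3 and C2-C6 are about equally far along at the transition state. What moves at the saddle point? C2-C3 makes up 79% of the stretching of the two forming bonds in the imaginary mode, and C2-C6 makes up 21% of the stretching of the two forming bonds in the imaginary mode.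

Now the energies. Unless something else is named, an energy here is an electronic energy at ωB97M-V/def2-TZVP on geometries from B3LYP-D3(BJ)/def2-SVP in the gas phase, and a barrier is counted from the complex of the two partners. What does each partner pay to reach its shape at the saddle point? The electronic distortion energy of partner A at B3LYP-D3(BJ)/def2-SVP in the gas phase, 0.0 kcal/mol, is smaller than that of partner B, 2.3 kcal/mol. The saddle point also holds an electronic interaction energy of -6.2 kcal/mol between the two distorted partners at the transition state at B3LYP-D3(BJ)/def2-SVP in the gas phase. Over the whole step the calculation arrives at a -63.7 kcal/mol reaction energy in electronic energy between the minima at the two ends of the path at ωB97M-V/def2-TZVP//B3LYP-D3(BJ)/def2-SVP in the gas phase. That leaves one question for you: how high is the climb to the saddle point? The calculation gives a 3.5 kcal/mol barrier in electronic energy above the complex of the two partners at ωB97M-V/def2-TZVP//B3LYP-D3(BJ)/def2-SVP in the gas phase. The blind forecast of 9.0 kcal/mol for the barrier in electronic energy above the complex of the two partners at ωB97M-V/def2-TZVP//B3LYP-D3(BJ)/def2-SVP in the gas phase lies 5.5 kcal/mol over the calculated value.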